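`FC(F)[CH2:4][OH:9].C[N:3]=[CH2:5]`

Look first at what hangs on the reacting atoms. C4 carries O9 with its H9, the hydrogen H4 and a difluoromethyl group. In the other molecule, N3 carries a methyl group and is double-bonded to C5, a plain methylene end. As drawn, the reaction is `FC(F)[CH2:4][OH:9].C[N:3]=[CH2:5]>>FC(F)[CH:4]=[O:9].C[NH:3][CH3:5]`. As drawn, from left to right, this step is an uncatalysed transfer of two hydrogens from an alcohol to an imine. H9 has to go from O9 to N3, and H4 has to go from C4 to C5. So H4-C5 and H9-N3 form and H4-C4 and O9-H9 break, while C4-O9 rises to a double bond and C5-N3 drops to a single bond.

From these structures the forecaster reasoned that no intermediate was plausible, since a separated hydride or a free alkoxide would have nothing to stabilize it. It concluded that the path would run in one stage. It argued that the difluoromethyl group would make the loss of H4 with its electron pair harder and should push the barrier upward. The forecaster reasoned that H4-C4 would stretch considerably before H4-C5 was substantially formed, on the mistaken premise that C4 should need electron withdrawal from the oxygen side to release H4, when losing H4 with its electron pair in fact calls for electron donation from the oxygen. It concluded that the transition state would be late since the difluoromethyl group should disfavour the forming carbonyl.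

Now for the path itself. Unless the sentence names something else, read every energy as electronic energy at B3LYP-D3(BJ)/def2-SVP in the gas phase and every barrier as measured from the complex of the two partners. Throughout, by bond order is meant the Wiberg bond order in the IAO basis.

Where on the path does the transition state lie? The transition state is reached at 43% of the stretch of the path in which the bonds change. Take the bonds to H4 and H9 there: 43% of the way along the stretch of the path in which the bonds change, the electronic energy at B3LYP-D3(BJ)/def2-SVP in the gas phase lies 31.1 kcal/mol above the complex of the two partners; H4-C5 measures 1.56 Å (bond order 0.31), H9-N3 measures 1.10 Å (0.66), H4-C4 measures 1.27 Å (0.60), O9-H9 measures 1.47 Å (0.22).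

How high is this point? The calculation gives a 38.0 kcal/mol barrier above the complex of the two partners, in electronic energy at ωB97M-V/def2-TZVP//B3LYP-D3(BJ)/def2-SVP in the gas phase. Beside it stands a 31.1 kcal/mol barrier above the complex of the two partners, in electronic energy at B3LYP-D3(BJ)/def2-SVP in the gas phase. The blind forecast of 37.0 kcal/mol for the barrier in electronic energy above the complex of the two partners at B3LYP-D3(BJ)/def2-SVP in the gas phase proved 5.9 kcal/mol too high.

On the position of the saddle point, the blind forecast that the transition state would be late does not hold: the four forming and breaking bonds have made 52% of their change in bond order at the transition state, on average: by that measure (under 40% early, over 60% late) it is central; where it lies on the way, in per cent of the stretch, is another measure.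

Do the bonds change together or one after the other? Along the path H4-C5 lags behind H9-N3, and along the path H4-C4 lags behind O9-H9. In figures, H9-N3 reaches half of its change at 32% of the stretch of the path in which the bonds change, and H4-C5 reaches half of its change at 53% of that stretch. Regarding the overall shape, the blind forecast that the path would run in one stage holds: along the path the bonds change in one stage.

Now to H4 alone, the hydrogen shared between C4 and C5 on its way across. At the transition state, H4-C4 and H4-C5 are about equally far along. The blind forecast that H4-C4 would change before H4-C5 along the path stays open: the calculation does not settle it.

Follow H4 and H9 on along the path: 98% of the way along the stretch of the path in which the bonds change, the electronic energy at B3LYP-D3(BJ)/def2-SVP in the gas phase lies 13.2 kcal/mol above the complex of the two partners; H4-C5 measures 1.13 Å (bond order 0.86), H9-N3 measures 1.02 Å (0.87), H4-C4 measures 1.91 Å (0.07), O9-H9 measures 1.90 Å (0.04). The path goes on beyond the point at 98% of that stretch: the energy there is still 5.3 kcal/mol above the minimum at the product end of the path. The step has a reaction energy that comes to 7.9 kcal/mol between the minima at the two ends of the path, in electronic energy at B3LYP-D3(BJ)/def2-SVP in the gas phase.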